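What do the drawn structures say? Here is the step as drawn: `c1(CNC(=O)[C@@H:5](c2ccco2)NC(=O)C)c(F)cccc1F.O=C1c2ccccc2C(=O)[N:4]1[O:6]>>c1c([C:5](C(=O)NCc2c(cccc2F)F)NC(=O)C)occ1.[OH:6][N:4]1C(c2ccccc2C1=O)=O`. On the left, C5 of the substrate bears H5, an acetylated nitrogen, an amide carbonyl and a furan ring. In the phthalimide oxyl, the radical oxygen O6 is bonded to N4, and N4 carries two carbonyl groups. On the right, the former H5 is bonded to O6 and C5 has lost it. The H5-O6 bond forms and the C5-H5 bond breaks. As drawn, the step is a hydrogen atom transfer to the phthalimide N-oxyl radical.

What has to be known? We need the height of the barrier and the lengths of these two bonds at the saddle point. The forecaster saw the structures, the bonds that change, the method and the questions, but no number. What can be inferred from that alone? The forecaster reasoned that the carbon radical at C5 would be unusually well stabilised. It reasoned that the nitrogen lone pair, the amide carbonyl and the furan ring would all contribute. The forecaster thought the C5-H5 bond should be weaker than the oxygen-hydrogen bond of the hydroxy imide. It argued that polar effects should help the electrophilic oxyl at the saddle point. Against this the forecaster judged that planarity at C5 would be only partly developed there. It assumed that the tertiary centre would hamper approach. It reasoned that converting to free energy would add to the electronic barrier. The forecaster pictured the transferring hydrogen near the middle between C5 and O6.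

What is the barrier, then? Gas-phase free energy (Grimme's treatment of low modes, 1 atm and 298 K) is meant, measured from the complex of both partners. A neural network potential named OrbMol v2 yielded the energies and structures. The potential approximates ωB97M-V with def2-TZVPD. A small network taught on like steps at the potential's target DFT level adjusted the electronic energies and left the geometries unchanged. The computation shows an 18.2 kcal/mol barrier. The blind forecast of 11.0 kcal/mol for the barrier came out 7.2 kcal/mol too low. And the energy balance of the step? The two sides are separated by a -6.5 kcal/mol reaction energy between the minima at either end, with the products together as one complex. The start is one located arrangement of the partners, in one conformer, which need not be the lowest.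

Does the oxyl's own nitrogen-oxygen link take part? The computed geometries have an N4-O6 separation of 1.25 Å at the start of the path, N4-O6 at 1.32 Å at the transition state and N4-O6 at 1.36 Å at the path's end.

Now the bond that breaks. How long is it on the reactant side, and how long at the saddle point? The optimised structures have C5-H5 of length 1.10 Å in the path's first minimum and C5-H5 at 1.29 Å at the saddle. The forecast of 1.27 Å for C5-H5 proved 0.02 Å too short.

That leaves the bond that forms, and its length needs a reference on the product side. Here the calculation finds H5-O6 measuring 0.98 Å at the product end and H5-O6 at 1.28 Å in the transition structure. The guess of 1.25 Å for H5-O6 ended up 0.03 Å too short. Not drawn is a hydrogen bond at the end, from the former H5 to a carbonyl oxygen (three bonds from C5). The thermal terms were taken from the uncorrected potential.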